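Start with what the forecaster could see, and what it could not. It could see the two structures and the list of bonds that change, and it could see no number from the calculation. Partner A is `COC(=O)[C:3](C#N)=[N+:5]=[N-:4]`, which bears C3, N4 and N5, and partner B is `C/[CH:1]=[CH:8]/C#N`, which bears C1 and C8. Now look at the drawing the way it did. C3 carries the ester group and the cyano group. C1 carries a methyl group, and C8 carries a cyano group. Which bonds must change? C3-C1 and N4-C8 form, C3-N5 drops to a single bond, and C1-C8 drops to a single bond. That closes a ring of five atoms: C3, N5, N4, C8 and C1.

So how high should the barrier be? The forecaster expected the ester and cyano groups on C3 to drain electron density from the diazo unit. It expected the cyano group on C8 to leave the alkene electron-poor as well. Two such partners should give a weak orbital match, and the forecaster reasoned that the barrier would pay for it.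

And which of the two new bonds should be further on at the saddle point? The forecaster reasoned that C3 would be the more nucleophilic end of the dipole and that C1 would be the more electrophilic alkene carbon. It expected C3-C1 to be the more developed bond and N4-C8 to be the longer one. What about the overall look of the saddle point? The forecaster judged that bond formation would be only partly advanced. It expected the alkene to have begun to pyramidalize and the diazo unit to have begun to bend. The forecaster concluded that the transition state would be central.

Now for what the calculation gives. A word first on how we count: barriers are counted from the separated molecules; unless something else is named they are given in electronic energy, in the gas phase, at PBE0-D3(BJ)/def2-TZVP//B3LYP-D3(BJ)/def2-SVP. What does it take to bring the two partners into the shape of the saddle point? The electronic distortion energy of partner A at B3LYP-D3(BJ)/def2-SVP in the gas phase, 27.6 kcal/mol, is larger than that of partner B, 12.5 kcal/mol. And how does the account close? The 27.6 kcal/mol of electronic energy to distort partner A, the 12.5 kcal/mol of electronic energy to distort partner B and the electronic interaction energy of -22.3 kcal/mol between them add up to the barrier of 17.8 kcal/mol in electronic energy above the separated molecules at B3LYP-D3(BJ)/def2-SVP in the gas phase. How high is the barrier across the methods applied to these same structures? On the geometries optimised at B3LYP-D3(BJ)/def2-SVP, the saddle point's and those of the minima on both sides, the barrier in electronic energy above the separated molecules in the gas phase comes to 17.8 kcal/mol at B3LYP-D3(BJ)/def2-SVP, 26.0 kcal/mol at B3LYP/6-31G(d), 19.7 kcal/mol at M06-2X/6-31G(d), 17.2 kcal/mol at PBE0-D3(BJ)/def2-SVP and 20.0 kcal/mol at PBE0-D3(BJ)/def2-TZVP. The blind forecast of 22.0 kcal/mol for the barrier in electronic energy above the separated molecules at PBE0-D3(BJ)/def2-TZVP//B3LYP-D3(BJ)/def2-SVP in the gas phase came out 2.0 kcal/mol too high, which counts as a hit. For the step as a whole, you get a reaction energy in electronic energy between the separate, relaxed molecules of the two sides at PBE0-D3(BJ)/def2-TZVP//B3LYP-D3(BJ)/def2-SVP in the gas phase that comes to -18.9 kcal/mol.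

Next, the distances. The optimised structure has C3-C1 measuring 2.16 Å at the transition state. The forecast of 2.22 Å for C3-C1 came out 0.06 Å too long, which counts as a hit. Turn to the bond at the other end of the ring, and you find N4-C8 measuring 2.14 Å. The forecast of 2.48 Å for N4-C8 came out 0.34 Å too long. For comparison, the closed ring has C3-C1 measuring 1.55 Å at the product end of the path and N4-C8 measuring 1.50 Å.

Last, the bonds themselves: charges are IAO charges and bond orders are Wiberg bond orders in the IAO basis, at B3LYP-D3(BJ)/def2-SVP. How far have the two new bonds come? At the saddle point you find a bond order of 0.41 for C3-C1 at the transition state and a bond order of 0.37 for N4-C8. The remaining three bonds show a bond order of 1.11 for C3-N5, a bond order of 1.38 for C1-C8 and a bond order of 2.31 for N5-N4. C3-C1 stands at 43% of its change in bond order, and N4-C8 stands at 39% of its change in bond order. The calculation also has a synchronicity of 0.95 at the transition state. On the overall look of the saddle point, the blind forecast that the transition state would be central holds: this is a central transition state.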